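Question: which bonds change in `Fc1cccc(/[CH:2]=[CH:5]\[CH2:1][O:6][C:4]#[N:8])c1>>Fc1cccc([C@@H:2]([N:8]=[C:4]=[O:6])[CH:5]=[CH2:1])c1`, and what barrier does this step have?

In the reactant, C2 carries a meta-fluorophenyl ring and one hydrogen, and a double bond joins it to C5, which carries one hydrogen. The aryl ring and the methylene carbon C1 are drawn cis across that double bond. C1 bears O6, and O6 bears the cyano group, in which C4 is triple-bonded to N8. As drawn, from left to right, this step is a [3,3]-sigmatropic rearrangement of an allylic cyanate or thiocyanate to an isocyanate or isothiocyanate.

N8-C2 forms and O6-C1 breaks. C5-C2 drops to a single bond and C1-C5 rises to a double bond, which makes C1 a terminal methylene carbon. N8-C4 goes from a triple to a double bond and C4-O6 rises to a double bond, which gives C4 two double bonds, one to N8 and one to O6. In the product, C2 is a stereocentre, drawn as one configuration, with the aryl ring, one hydrogen, N8 and C5 on it. At the saddle point the reacting atoms form a ring of six atoms.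

Every barrier is taken from the reactant at its lowest located minimum; one level serves throughout, B3LYP-D3(BJ)/def2-SVP, and the energies are electronic; the structures are the gas-phase ones throughout, and a solvent model is laid on them in single-point calculations. From a conductor-like polarizable continuum model of acetonitrile to the SMD (solvation model based on density) continuum model of acetonitrile this step's barrier goes from 13.8 kcal/mol to 13.2 kcal/mol, a shift of -0.6 kcal/mol with the change of model. With 384 steps of this class counted, a median shift of -0.7 kcal/mol is found, and a span of -1.3 kcal/mol to -0.3 kcal/mol for eight of ten; this step, itself counted, lies within that span. When a further step of the class is taken up, the barrier in the conductor-like model of acetonitrile less 0.7 kcal/mol serves as the estimate of the one in the SMD model of acetonitrile, plus or minus 0.6 kcal/mol, the farthest that the span runs from its median; the margin is as wide as the shift scatters in the class and says nothing of a model's accuracy; at 0.6 kcal/mol the margin is over half of the median's 0.7 kcal/mol: the rule says which way the barrier shifts rather than how far. Carried out on this step, the rule gives 13.8 kcal/mol less 0.7 kcal/mol, that is 13.1 kcal/mol; the barrier computed in the SMD model of acetonitrile is 13.2 kcal/mol, and that leaves 0.1 kcal/mol, inside the margin; the barrier in the conductor-like model of acetonitrile, left as it is, lies 0.6 kcal/mol from the value computed in the SMD model of acetonitrile.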